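`CC[S@:4](=O)[O:1][CH2:3][C:5]#[C:8]c1ccc(OC)cc1`

The one position that varies is C8, and seven groups are tried there: 4-methoxyphenyl, tert-butyl, ethyl, pentafluorophenyl, 4-nitrophenyl, cyclopropyl and methoxymethyl.

What do all seven share? The 4-methoxyphenyl member can stand for them, drawn here as a whole reaction: `CC[S@:4](=O)[O:1][CH2:3][C:5]#[C:8]c1ccc(OC)cc1>>CC[S@:4](=O)(=[O:1])[C:8](c1ccc(OC)cc1)=[C:5]=[CH2:3]`. In the reactant, O1 links C3 to S4, and S4 also carries a second oxygen and an ethyl group. C3 is a methylene carbon joined to C5, and C5 is triple-bonded to C8. In every member C8-S4 forms and C3-O1 breaks. C5-C3 rises to a double bond, and O1-S4 rises to a double bond. At the transition state the reacting atoms form a ring of five atoms: O1, C3, C5, C8 and S4. In the product, C3, C5 and C8 stand in a row joined by two double bonds, and S4 bears two oxygens.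

Where does the difference sit? The varied group hangs directly on C8, the atom that takes up S4, and it stays outside the ring of reacting atoms. As drawn, the members fall into three groups. Three join C8 through a benzene ring: 4-methoxyphenyl, 4-nitrophenyl and pentafluorophenyl, the last seen in `CC[S@:4](=O)[O:1][CH2:3][C:5]#[C:8]c1c(F)c(F)c(F)c(F)c1F` with fluorine on all five free ring carbons. Three are built of carbon and hydrogen alone: ethyl, tert-butyl and cyclopropyl. The methoxymethyl member stands apart, with an oxygen one carbon away from C8, as in `CC[S@@](=O)OCC#CCOC`.

How high is the climb for each group? The setting, unless another is named: electronic energy, ωB97M-V/def2-TZVP//B3LYP-D3(BJ)/def2-SVP, the gas phase; a barrier is measured from the minimum at the reactant end of the path. We start with one aryl group and one group of carbon and hydrogen: the barrier in electronic energy above the minimum at the reactant end of the path at ωB97M-V/def2-TZVP//B3LYP-D3(BJ)/def2-SVP in the gas phase for the 4-methoxyphenyl member, 32.6 kcal/mol, and that for the tert-butyl member, 31.7 kcal/mol, are about the same. Next comes a barrier of 33.4 kcal/mol in electronic energy above the minimum at the reactant end of the path at ωB97M-V/def2-TZVP//B3LYP-D3(BJ)/def2-SVP in the gas phase for the ethyl member. Beside it stands a barrier of 32.5 kcal/mol in electronic energy above the minimum at the reactant end of the path at ωB97M-V/def2-TZVP//B3LYP-D3(BJ)/def2-SVP in the gas phase for the cyclopropyl member. The two remaining aryl groups form a pair: the barrier in electronic energy above the minimum at the reactant end of the path at ωB97M-V/def2-TZVP//B3LYP-D3(BJ)/def2-SVP in the gas phase for the pentafluorophenyl member, 25.7 kcal/mol, and that for the 4-nitrophenyl member, 26.2 kcal/mol, are about the same. To finish the set, the lowest barrier in electronic energy above the minimum at the reactant end of the path at ωB97M-V/def2-TZVP//B3LYP-D3(BJ)/def2-SVP in the gas phase in the series is 20.9 kcal/mol, for the methoxymethyl member. Across all seven, the calculation spans a range of 12.5 kcal/mol between the lowest and the highest value of the barrier in electronic energy above the minimum at the reactant end of the path at ωB97M-V/def2-TZVP//B3LYP-D3(BJ)/def2-SVP in the gas phase in the series.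

How far have the bonds travelled when the top of the climb is reached? Charges are IAO charges and bond orders are Wiberg bond orders in the IAO basis, at B3LYP-D3(BJ)/def2-SVP. Taking the forming and breaking bonds as a pair, the members line up in rising order of the mean share of their change in bond order that the forming and breaking bonds have made at the transition state: the 4-methoxyphenyl member, 46%, and the cyclopropyl member, 47%, and the tert-butyl member, 47%, and the ethyl member, 48%, and the 4-nitrophenyl member, 51%, about the same; the methoxymethyl member, 61%, and the pentafluorophenyl member, 62%, about the same.

Where on the path does that place the saddle point? The transition state of the methoxymethyl member is late, and the transition state of the pentafluorophenyl member is late. For an aryl neighbour, the transition state of the 4-nitrophenyl member is central. The same question for a cyclopropyl group on C8 has this answer: the transition state of the cyclopropyl member is central.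

How evenly do the two bonds change? The calculation lines the members up in rising order of the synchronicity at the transition state: the 4-nitrophenyl member, 0.41; the methoxymethyl member, 0.48, and the pentafluorophenyl member, 0.52, about the same; the 4-methoxyphenyl member, 0.78, and the cyclopropyl member, 0.78, about the same; the ethyl member, 0.85, and the tert-butyl member, 0.88, about the same.

Which of C8-S4 and C3-O1 has come further? For the two groups with the strongly substituted rings, C8-S4 is further along than C3-O1 at the transition state of the pentafluorophenyl member, and at the transition state of the 4-nitrophenyl member, C8-S4 is further along than C3-O1. The ether-bearing group gives this: at the transition state of the methoxymethyl member, C3-O1 is less advanced than C8-S4. Two further groups give the reverse pairing: C3-O1 is further along than C8-S4 at the transition state of the 4-methoxyphenyl member, and at the transition state of the cyclopropyl member, C3-O1 is further along than C8-S4.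

Now the atom that carries the varied group. In rising order of the charge on C8 at the transition state: the methoxymethyl member, -0.25 e, and the pentafluorophenyl member, -0.24 e, about the same; the 4-nitrophenyl member, -0.19 e; the tert-butyl member, -0.05 e, and the 4-methoxyphenyl member, -0.04 e, and the cyclopropyl member, -0.04 e, and the ethyl member, -0.04 e, about the same. Does the charge on C8 go along with the barrier here?

Among the seven members, in every pair that differs in both, the lower barrier in electronic energy above the minimum at the reactant end of the path at ωB97M-V/def2-TZVP//B3LYP-D3(BJ)/def2-SVP in the gas phase goes with the more negative charge on C8 at the transition state; in two further pairs the barrier differs though that charge does not.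

The next atom is S4, the partner of C8 in the new bond. In rising order of the charge on S4 at the transition state: the 4-methoxyphenyl member, 1.45 e, and the cyclopropyl member, 1.45 e, and the ethyl member, 1.47 e, and the tert-butyl member, 1.47 e, about the same; the 4-nitrophenyl member, 1.62 e; the pentafluorophenyl member, 1.68 e, and the methoxymethyl member, 1.69 e, about the same. Does the charge on S4 go along with the barrier here?

Among the seven members, in every pair that differs in both, the lower barrier in electronic energy above the minimum at the reactant end of the path at ωB97M-V/def2-TZVP//B3LYP-D3(BJ)/def2-SVP in the gas phase goes with the more positive charge on S4 at the transition state; in two further pairs the barrier differs though that charge does not.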